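Both reactions start from the same molecule, `[O-:4][N+:7]#[C:2]c1ccc(F)cc1`, and in both its C2 and O4 end up bonded to the two carbons of a triple bond. For the methylthio member the reaction as drawn is `Fc1ccc([C:2]#[N+:7][O-:4])cc1.CS[C:9]#[CH:1]>>CS[c:9]1[c:2](-c2ccc(F)cc2)[n:7][o:4][cH:1]1`. The trifluoromethyl member has `[CH:1]#[C:9]C(F)(F)F` in place of `[CH:1]#[C:9]SC`, and the labels stay where they are. In both, C2-C9 forms and O4-C1 forms, and the product carries a ring of five atoms.

One thing differs: the group on C9. C9 gains a bond to C2, so the change sits directly on a reacting atom, and C1, the carbon bearing hydrogen, stands next to it. A careful reader wants several things settled before saying anything about that group. How high is the barrier in each member? What differs at each transition state? Does anything differ at C1, which carries neither group?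

Energies need a convention. Unless the sentence names something else, read every energy as electronic energy at ωB97M-V/def2-TZVP on geometries from B3LYP-D3(BJ)/def2-SVP in the gas phase and every barrier as measured from the separated molecules. In the calculation, from the trifluoromethyl member to the methylthio member the barrier in electronic energy above the separated molecules at ωB97M-V/def2-TZVP//B3LYP-D3(BJ)/def2-SVP in the gas phase goes up by 2.8 kcal/mol, from 10.5 kcal/mol to 13.3 kcal/mol.

That pair of numbers names no atom, so the transition states come next. By bond order is meant the Wiberg bond order in the IAO basis, by charge the IAO charge, at B3LYP-D3(BJ)/def2-SVP. Where on the path do they stand? The transition state is early in both members. The group sits on C9, and the bond C9 gains is C2-C9, so the question is how that bond compares with O4-C1 in each member. O4-C1 and C2-C9 are about equally far along at the transition state of the trifluoromethyl member, and at the transition state of the methylthio member, O4-C1 and C2-C9 are about equally far along. Across the two members, the two members are about the same in the share of its change in bond order that C2-C9 has made, the share of its change in bond order that O4-C1 has made, the charge on C2 and the charge on O4, all at the transition state.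

Where does the step end? The reaction energy in electronic energy between the separate, relaxed molecules of the two sides at ωB97M-V/def2-TZVP//B3LYP-D3(BJ)/def2-SVP in the gas phase for the methylthio member, -83.3 kcal/mol, is higher than that for the trifluoromethyl member, -88.9 kcal/mol.

What of the barriers from the method used for the geometries? The barrier in electronic energy above the separated molecules at B3LYP-D3(BJ)/def2-SVP in the gas phase for the trifluoromethyl member, 6.7 kcal/mol, is lower than that for the methylthio member, 9.5 kcal/mol.

The carbons of the triple bond are still to be examined. On C9, the carbon that bears the varied group, the charge on C9 at the transition state of the methylthio member, -0.24 e, is more negative than that at the transition state of the trifluoromethyl member, -0.15 e. On its neighbour, the charge on C1 at the transition state of the methylthio member, -0.20 e, is more negative than that at the transition state of the trifluoromethyl member, -0.11 e.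

Does the charge on C1 at the transition state go along with the barrier in this pair?

In this pair the lower barrier in electronic energy above the separated molecules at ωB97M-V/def2-TZVP//B3LYP-D3(BJ)/def2-SVP in the gas phase goes with the less negative charge on C1 at the transition state.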